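Bonds to make and break, as drawn in `COc1cccc[c:1]1[N+:7]#[C-:3]>>COc1cccc[c:1]1[C:3]#[N:7]`: C1-C3 forms and C1-N7 breaks. The step drawn here, read from left to right, is a rearrangement of an isocyanide to a nitrile.

Start with the reactant, `COc1cccc[c:1]1[N+:7]#[C-:3]`. It is a benzene ring of six carbons, and two neighbouring ring carbons carry substituents. One holds a methoxy group through its oxygen. The other is C1, which holds the isocyano group through N7. The remaining four ring carbons each carry a hydrogen. N7 has two neighbours, C1 and C3, and is drawn with a formal positive charge. C3 is the outer end of the group: its one neighbour is N7, through a triple bond, and it is drawn with a formal negative charge. C3 carries no hydrogen and no other substituent. So three atoms react: the ring carbon C1 and the two atoms of the group on it. The methoxy group stands on the ring carbon next to C1 on both sides of the arrow, and none of its bonds is among the bonds that change. The same goes for the bonds of the ring. The triple bond between the two atoms of the group is drawn on both sides as well. Reactant and product are isomers. New in the product, `COc1cccc[c:1]1[C:3]#[N:7]`, is the C1-C3 bond: C1 now bears a cyano group through C3, and N7 is the outer end, with C3 as its one neighbour. The formal charges drawn on N7 and C3 are gone.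

Geometries from B3LYP-D3(BJ)/def2-SVP; on them electronic energies in the gas phase, barriers from the reactant at its lowest located minimum. -0.2 kcal/mol: by so much this step's barrier moves from B3LYP/def2-SVP, 44.7 kcal/mol, to B3LYP-D3(BJ)/def2-SVP, 44.5 kcal/mol. For that change the class's median is +0.2 kcal/mol over 192 steps computed alike; eight of ten lie between -0.1 kcal/mol and +0.4 kcal/mol; this step lies under the lower end of that span. A small median move, +0.2 kcal/mol: on a next step of this class computed alike allow for 0.3 kcal/mol around the barrier at B3LYP/def2-SVP with the median added: so near the sum came to the barrier at B3LYP-D3(BJ)/def2-SVP in eight of ten or more of these steps. Held against this step: the sum, 44.9 kcal/mol, lies 0.4 kcal/mol from the barrier at B3LYP-D3(BJ)/def2-SVP, 44.5 kcal/mol: outside the allowance.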